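`C[C:7](=[O:8])[C:10](C(F)(F)F)=[C:2]=[O:3].C[CH:4]=[O:6]>>C[C:7]1=[C:10](C(F)(F)F)[C:2](=[O:3])[O:6][C@H:4](C)[O:8]1`

`C[C:7](=[O:8])[C:10](C1OCCO1)=[C:2]=[O:3].C[CH:4]=[O:6]>>C[C:7]1=[C:10](C2OCCO2)[C:2](=[O:3])[O:6][C@@H:4](C)[O:8]1`

One class holds both reactions shown: taken from left to right as drawn, either one is a [4+2] cycloaddition of an alpha-oxoketene with a carbonyl compound to a 1,3-dioxin-4-one.

The single change between the two structures is the group on C10: a trifluoromethyl group in the trifluoromethyl member, and a 1,3-dioxolan-2-yl group in the 1,3-dioxolan-2-yl member, bonded there through the ring carbon between its two oxygens. On the left-hand side of each reaction stand two separate molecules. One is a ketene, with C10 double-bonded to C2 and C2 double-bonded to O3, and with an acetyl group on C10 whose carbon C7 is double-bonded to O8. The other is acetaldehyde, whose carbon C4 is double-bonded to O6. The right-hand side holds one molecule, with a six-membered ring that contains two oxygens. The ring atoms are O8, C4, O6, C2, C10 and C7. Two bonds are new in both reactions: O8-C4 and C2-O6. No pair of atoms loses its connection. O8-C7, C4-O6 and C10-C2 each drops to a single bond, and C7-C10 rises to a double bond. The changed group stands on C10 on both sides, an atom whose bonds change. C10 is also bonded to C2, one end of the new C2-O6 bond, and to C7, whose O8 is one end of the new O8-C4 bond.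

Lower means more negative or less positive, and a lower member is named only where the two differ by more than 1.0 kcal/mol; for both members the reaction energy is taken between the separate, relaxed molecules of the two sides, right-hand side less left-hand side; the level B3LYP-D3(BJ)/def2-SVP and the gas phase are common to the four reaction energies; neither kind of energy has structures of its own: structures and harmonic frequencies are those of B3LYP-D3(BJ)/def2-SVP; free energy is meant at 298.15 K, with each molecule as an ideal gas at 1 atm; both reactions join two molecules into one; the entropy lost with the free motion of two molecules enters only the free energy, with a plus sign. Taken in electronic energy, the reaction energy is -33.9 kcal/mol in the trifluoromethyl member's case and -34.6 kcal/mol in the 1,3-dioxolan-2-yl member's; the two differ by 0.7 kcal/mol: too close to call. The trifluoromethyl member has a reaction energy of -14.6 kcal/mol in free energy, the 1,3-dioxolan-2-yl member one of -15.7 kcal/mol: the 1,3-dioxolan-2-yl member is lower in reaction energy by 1.1 kcal/mol. On paper, the 1,3-dioxolan-2-yl member's reaction forwards and the trifluoromethyl member's backwards add up to an exchange, whose energy is the 1,3-dioxolan-2-yl member's reaction energy less the trifluoromethyl member's. From electronic energy to free energy, +19.3 kcal/mol is the shift of the trifluoromethyl member's reaction energy and +18.9 kcal/mol that of the 1,3-dioxolan-2-yl member's; with its sign, the difference is -0.7 kcal/mol before and -1.1 kcal/mol after the change, 0.4 kcal/mol apart. For this class the count runs over 824 pairs, which draw on 468 reactions: the median sizes are 19.7 kcal/mol for the shift of a reaction energy and 0.4 kcal/mol for the change of a difference; in eight pairs out of ten the change stays at 0.8 kcal/mol or less; of 551 pairs with a lower member in electronic energy, that member is still the lower in free energy in 498, the other one in 3, and the call is too close in 50; this pair was itself counted. On a further pair from this class, no correction is applied: the difference in electronic energy is taken over in free energy, and eight times out of ten that misses by 0.8 kcal/mol or less; the lower member stays the lower in 498 of 551 pairs that can be ranked; for a single reaction energy the median shift is 19.7 kcal/mol, two times the difference's 0.4 kcal/mol or more; the 0.8 kcal/mol reflects how the differences scatter, not how accurate the harmonic treatment is. Carried over unchanged, this pair's difference would be off by 0.4 kcal/mol, within the 0.8 kcal/mol allowed; and a ranking is possible in free energy (the 1,3-dioxolan-2-yl member lower) but not in electronic energy.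

How often such an estimate holds was counted on some computed cases of the class; for further cases it may hold less often.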